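Two bonds have to break in `CC(C)C[C@:4]1(C(F)(F)F)[CH2:2][C:7](=O)[O:6]1>>CC(C)C[C:4](C(F)(F)F)=[O:6].O=[C:7]=[CH2:2]`, C2-C4 and O6-C7, and no pair of atoms that starts apart ends up joined. As drawn, from left to right, this step is a [2+2] cycloreversion of a beta-lactone to a ketene and a carbonyl compound. On the left stands a single molecule, a beta-lactone, whose four-membered ring holds three carbons and one oxygen. C4 is the quaternary ring carbon. It carries a trifluoromethyl group and an isobutyl group, and it is a stereocentre as drawn. C2 is the ring methylene, the only ring carbon with hydrogens on it. C7 is the lactone carbonyl carbon, and O6 is the ring oxygen. On the right stand two separate molecules with no bond between them. One is a ketone, `CC(C)C[C:4](=[O:6])C(F)(F)F`, with C4 as its carbonyl carbon and O6 as its carbonyl oxygen; the trifluoromethyl group and the isobutyl group flank that carbonyl, and C4 is a stereocentre no longer. The other is ketene, `[CH2:2]=[C:7]=O`, with C2 as its methylene end and C7 as its central carbon. C4-O6, a single bond on the left, rises to a double bond in the ketone. C2-C7, also single on the left, rises to a double bond in ketene, and C7 ends up with two double bonds, one to C2 and one to its own oxygen. Everything here is at B3LYP-D3(BJ)/def2-SVP in the gas phase, the geometries and harmonic frequencies too; both reaction energies are taken between the separate, relaxed molecules of the two sides, the reactant side's energy being taken off the product side's; the class is one in which one molecule becomes two. The correction of this step is -5.4 kcal/mol: its reaction energy is 32.1 kcal/mol in electronic energy and 26.7 kcal/mol with zero-point energy. Zero-point energy is what vibrations hold even at absolute zero; one molecule ends as two, so some vibrations have turned into free motion, and the product side holds less zero-point energy. For the 8,144 computed steps of whatever class in which one molecule becomes two, the largest with 24 non-hydrogen atoms, the middle one of the corrections is -3.8 kcal/mol; four in five stay between -5.0 kcal/mol and -2.4 kcal/mol; so a step of no known class is estimated by its electronic reaction energy less 3.8 kcal/mol, with 1.4 kcal/mol as the margin. For the 167 steps counted in this class alone the correction has a median of -5.1 kcal/mol and spans -5.8 kcal/mol to -4.6 kcal/mol in four cases of five; the step told here stands inside that range. For a further step of the class: take 5.1 kcal/mol off its electronic reaction energy to obtain the one with zero-point energy; margin 0.7 kcal/mol, that range's farthest reach from its median; what the margin covers is the correction's spread, not the error of a reaction energy. Here the rule by the count of molecules yields 28.3 kcal/mol and the calculation 26.7 kcal/mol: a gap of 1.6 kcal/mol, outside that rule's margin of 1.4 kcal/mol. With the class known, 32.1 kcal/mol less 5.1 kcal/mol comes to 27.0 kcal/mol, which leaves 0.3 kcal/mol to the computed 26.7 kcal/mol, inside the class's margin of 0.7 kcal/mol; of the two the class's rule lands nearer.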